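Start with what sits on the reacting atoms in `C[C:9](Cl)=[C:4]=O`. C9 carries a methyl group and a chlorine, and a double bond joins it to C4. C4 has no group of its own: it has that double bond to C9 and a second double bond to its oxygen, so the molecule is a ketene, chloro(methyl)ketene to give it its full name. C9 is the substituted end of the molecule, and C4 is the central carbon.

The partner, `[CH2:2]=[O:1]`, is formaldehyde. C2 carries two hydrogens and no other group, O1 carries no group at all, and a double bond joins the two atoms. All the substituents that are not hydrogen therefore come from the ketene: the methyl group and the chlorine, both on C9.

The whole change is `C[C:9](Cl)=[C:4]=O.[CH2:2]=[O:1]>>C[C@@:9]1(Cl)[C:4](=O)[O:1][CH2:2]1`. C9-C2 forms and C4-O1 forms, while C9-C4 drops to a single bond and C2-O1 drops to a single bond. The double bond from C4 to its own oxygen stays as drawn.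

The product, `C[C@:9]1(Cl)[CH2:2][O:1][C:4]1=O`, is a four-membered cyclic ester. Going round its ring, the atoms are C9, C4, O1 and C2, and then back to C9. C9 is now a ring carbon that still bears the methyl group and the chlorine, and it is drawn with a defined configuration. C4 is the ring carbonyl carbon, O1 is the ring oxygen, and C2 is a ring methylene that keeps both its hydrogens.

32 reactions that we have computed ourselves make up a card of this reaction's class: each, as drawn, a [2+2] cycloaddition of a ketene with a carbonyl compound to a beta-lactone, each with a path that joins its two ends; all of them pair a disubstituted ketene with an aliphatic aldehyde, and vary in the second group, beside methyl, on the ketene's end carbon and in the group on the aldehyde's carbonyl carbon. The level is ωB97M-V/def2-TZVP//B3LYP-D3(BJ)/def2-SVP in the gas phase, the energies are electronic, and a barrier counts from the separated molecules. Eight of ten barriers of the card lie between 16.3 kcal/mol and 26.7 kcal/mol; the median is 22.8 kcal/mol. The card's test on itself: each member is left out in turn and given the median of the others; the mean absolute error is 3.5 kcal/mol, and 25% of the estimates lie within two kcal/mol. For this reaction the estimate, the median of the other members, is 22.9 kcal/mol. Computed for this reaction itself, the barrier is 20.0 kcal/mol. Among the card's barriers this one lies inside the span that holds eight of ten. At 2.9 kcal/mol too high, the estimate's miss is smaller than the card's mean error of 3.5 kcal/mol. At the saddle point, for C9-C2 the card's middle eight tenths run from 2.13 Å to 2.56 Å, the card's estimate is 2.35 Å, the calculated length 2.22 Å; for C4-O1 the card's middle eight tenths run from 1.66 Å to 2.14 Å, the card's estimate is 1.84 Å, the calculated length 1.98 Å. As judged by how far its bonds have changed, the saddle point is early.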